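Question: for the ring closure `C/[N:7]=[N:2]/[C:5](=O)[O:8]O>>C[N:7]1[N:2]([O:8]O)[C:5]1=O`, how high is the barrier at each of the three levels applied to one set of optimised structures, and how does each of the other two levels stand against the geometry's own?

Answer. At the saddle point the reacting atoms C5, O8, N2 and N7 form a ring of four atoms, and every bond that changes lies among these atoms. In the reactant `C/[N:7]=[N:2]/[C:5](=O)[O:8]O`, the carbonyl carbon C5 is bonded to N2 and to the peroxy oxygen O8, and N2 is joined to N7 by a double bond; N7 carries the methyl group. In the product `C[N:7]1[N:2]([O:8]O)[C:5]1=O`, the hydroperoxy group stands on N2. The bond C5-O8 breaks and O8-N2 forms, so the hydroperoxy group passes from carbon to the neighbouring nitrogen. The bond C5-N7 forms as well, and N2-N7 drops to a single bond. The drawn product therefore holds a ring of three atoms made of two nitrogens and the carbonyl carbon, which keeps its double bond to oxygen.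

Two bonds form and one breaks in a single step. How high is the barrier for that, and what does the product cost against the reactant? To fix the convention for every energy given below: the level is B3LYP-D3(BJ)/def2-SVP in the gas phase and the energies are given in electronic energy, unless something else is named; a barrier is counted from the minimum at the reactant end of the path. On the geometry's own level the optimised structures yield a barrier in electronic energy above the minimum at the reactant end of the path at B3LYP-D3(BJ)/def2-SVP in the gas phase that comes to 75.6 kcal/mol. For the two ends of the path the same calculation finds a reaction energy of 53.0 kcal/mol in electronic energy between the minima at the two ends of the path at B3LYP-D3(BJ)/def2-SVP in the gas phase.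

What do single points on these structures give? Take the level without the dispersion term. It yields a barrier in electronic energy above the minimum at the reactant end of the path at B3LYP/def2-SVP//B3LYP-D3(BJ)/def2-SVP in the gas phase that comes to 76.1 kcal/mol, and beside it stands a reaction energy of 53.6 kcal/mol in electronic energy between the minima at the two ends of the path at B3LYP/def2-SVP//B3LYP-D3(BJ)/def2-SVP in the gas phase. Set against the starting level, going from B3LYP-D3(BJ)/def2-SVP to B3LYP/def2-SVP//B3LYP-D3(BJ)/def2-SVP, in electronic energy in the gas phase, moves the barrier, counted from the minimum at the reactant end of the path, by 0.5 kcal/mol, which counts as about the same.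

The third level is next. The computed result is a barrier in electronic energy above the minimum at the reactant end of the path at M06-2X/def2-TZVP//B3LYP-D3(BJ)/def2-SVP in the gas phase that comes to 83.7 kcal/mol, accompanied by a reaction energy of 53.6 kcal/mol in electronic energy between the minima at the two ends of the path at M06-2X/def2-TZVP//B3LYP-D3(BJ)/def2-SVP in the gas phase. As for the barrier, going from B3LYP-D3(BJ)/def2-SVP to M06-2X/def2-TZVP//B3LYP-D3(BJ)/def2-SVP, in electronic energy in the gas phase, raises the barrier, counted from the minimum at the reactant end of the path, by 8.1 kcal/mol.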